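`C[Si](C)(C)[N:6]=[N+:4]=[N-:8].Br[C:2]#[CH:7]>>C[Si](C)(C)[n:6]1[n:4][n:8][cH:7][c:2]1Br`

`C[Si](C)(C)[N:6]=[N+:4]=[N-:8].CC[C:2]#[CH:7]>>CC[c:2]1[n:6]([Si](C)(C)C)[n:4][n:8][cH:7]1`

The two reactions drawn here belong to one class: read from left to right, each is a 1,3-dipolar cycloaddition of an azide to an alkyne.

The single change lies on C2 of the alkyne: the bromo member carries a bromine atom there, the ethyl member an ethyl group. The partner in both reactions is trimethylsilyl azide, a chain of three nitrogen atoms in which N6 bears the trimethylsilyl group, N4 the formal positive charge and N8 the formal negative charge. The alkyne is terminal: C2 and C7 share a triple bond, and C7 bears a hydrogen atom. Two bonds form in each member, N6-C2 and N8-C7, and no bond breaks. N6, N4, N8, C7 and C2 make up a ring of five atoms in the product. The triple bond C2-C7 and the azide links N6-N4 and N4-N8 all end up as bonds of that ring. The changed group sits directly on C2, an atom that gains a bond. Each product is a triazole with the trimethylsilyl group on N6, the hydrogen atom on C7 and, on C2, bromine in the bromo member or ethyl in the ethyl member.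

Both levels use one set of geometries, optimised at B3LYP-D3(BJ)/def2-SVP; the two barriers have the same kind of zero: the separated molecules; the barriers are given in electronic energy, in the gas phase; no lower barrier is named where the two lie within 1.0 kcal/mol. At B3LYP/def2-SVP, the bromo member has a barrier of 22.9 kcal/mol and the ethyl member one of 23.9 kcal/mol; the gap, 1.0 kcal/mol, is too close to call. The bromo member comes to a barrier of 15.6 kcal/mol at B3LYP-D3(BJ)/def2-SVP, the ethyl member to one of 17.3 kcal/mol: the two lie 1.7 kcal/mol apart, and the bromo member has the lower barrier. With the change of level the bromo member's barrier moves by -7.3 kcal/mol and the ethyl member's by -6.6 kcal/mol: the gap (the ethyl member's barrier less the bromo member's) goes from +1.0 kcal/mol to +1.7 kcal/mol and so moves by 0.7 kcal/mol. Over 420 counted pairs, made of 327 reactions of this class, a barrier's move has a median size of 6.4 kcal/mol, a gap's move one of 0.6 kcal/mol, and eight of ten gaps move by no more than 1.4 kcal/mol; where the gap is called at B3LYP/def2-SVP, in 213 pairs, the order holds at B3LYP-D3(BJ)/def2-SVP in 163, turns in 7 and is too close to call in 43; this pair is among those counted. As for a further pair of this class, the gap at B3LYP-D3(BJ)/def2-SVP is estimated as the gap at B3LYP/def2-SVP, plus or minus 1.4 kcal/mol in eight cases of ten; a single barrier is another matter: its median move, 6.4 kcal/mol, is at least twice the gap's, 0.6 kcal/mol; what is counted is what the change of level does to a pair's gap, not the error of either level. Here the gap moves by 0.7 kcal/mol, which is within the allowance of 1.4 kcal/mol; and an order that cannot be called at B3LYP/def2-SVP is called at B3LYP-D3(BJ)/def2-SVP: the lower barrier is the bromo member's.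

How often such an estimate holds was counted on some computed cases of the class; for further cases it may hold less often.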